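`CS(=O)(=O)[C-:3]([N+:7](C)=[CH2:5])[C:4](C(F)F)=[O:1]`

A methanesulfonyl group and a difluoroacetyl group sit on C3 of the reactant `CS(=O)(=O)[C-:3]([N+:7](C)=[CH2:5])[C:4](C(F)F)=[O:1]`, and the product is `CS(=O)(=O)[C:3]1=[C:4](C(F)F)[O:1][CH2:5][N:7]1C`.

The step drawn here, read from left to right, is a ring closure of an acyl azomethine ylide to a 4-oxazoline.

The reactant is an open chain with two formal charges, a negative one on C3 and a positive one on its neighbour N7. N7 carries a methyl group and a double bond to C5, a methylene carbon. C4, the carbonyl carbon of the acyl group, carries a difluoromethyl group and a double bond to O1. The product is neutral and holds a five-membered ring, in which O1 and N7 are separated by the methylene carbon C5. One bond is new on the product side: C5-O1 forms, linking the methylene end of the reactant to the carbonyl oxygen. No bond between two atoms is gone entirely as drawn; the remaining changes are changes of order. N7-C5 drops to a single bond, and C4-O1 drops to a single bond as well. C3-C4 rises to a double bond, which stands in the ring of the product. The formal charges on C3 and N7 are absent from the product as drawn.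

Throughout this class one molecule becomes another; everything here is at B3LYP-D3(BJ)/def2-SVP in the gas phase, the geometries and harmonic frequencies too; for both reaction energies the reactant side's energy is taken off the product side's: a difference between the reactant and the product, each at its lowest located minimum. This step's reaction energy: -8.0 kcal/mol in electronic energy, -6.8 kcal/mol with zero-point energy; the correction is +1.2 kcal/mol. Every vibration keeps some energy even at absolute zero, its zero-point energy, and the correction is the change of that energy; no molecule is gained or lost here, so the correction reflects stiffer or softer vibrations, not more or fewer of them. Whatever the class, over 17,607 computed steps in which one molecule becomes another, the largest with 26 non-hydrogen atoms, 0.0 kcal/mol is the median correction, and from -0.9 kcal/mol to +1.9 kcal/mol lie four in five; so the rule by the count of molecules reads, for a step of no known class: its electronic reaction energy unchanged, with 1.9 kcal/mol as the margin. The 55 steps counted for this class have their median correction at +1.1 kcal/mol, and four in five of the corrections lie between +0.9 kcal/mol and +1.3 kcal/mol; this step lies inside that range. To estimate the reaction energy with zero-point energy of a further step of this class, add 1.1 kcal/mol to its electronic reaction energy and allow a margin of 0.2 kcal/mol, that range's farthest reach from its median, which covers at least four in five of the counted steps; what the margin covers is the correction's spread, not the error of a reaction energy. On this step the rule by the count of molecules adds nothing: -8.0 kcal/mol against -6.8 kcal/mol computed, 1.2 kcal/mol apart, inside the count's margin of 1.9 kcal/mol. The class's rule, worked likewise: -8.0 kcal/mol plus 1.1 kcal/mol gives -6.9 kcal/mol, and that lies 0.1 kcal/mol from the computed -6.8 kcal/mol, inside the class's margin of 0.2 kcal/mol; on this step the class's rule is the closer of the two.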